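The groups at the reacting atoms can be read off the drawing: `CC(=O)Oc1cccc([C:4]#[N+:1][S-:7])c1.CO[CH:5]=[CH2:6]>>CO[C@H:5]1[S:7][N:1]=[C:4](c2cccc(OC(C)=O)c2)[CH2:6]1`. As drawn, from left to right, this step is a 1,3-dipolar cycloaddition of a nitrile sulfide to an alkene.

What sits on the reacting chain of the first molecule? C4 carries a benzene ring, and that ring holds an acetate ester group, bound through its oxygen, meta to C4. C4 is triple-bonded to N1, which bears a formal positive charge. N1 is bonded to S7, which bears a formal negative charge.

What sits on the alkene? The second molecule is methyl vinyl ether. C5 carries the methoxy group and one hydrogen, while C6 is a methylene end with two hydrogens.

Which atoms of the two molecules join? C4-C6 forms as a new bond between the ring-bearing carbon and the methylene end. S7-C5 forms as a new bond between the sulfur and the methoxy-bearing carbon.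

Which bonds already present change as drawn? C6-C5 drops to a single bond. C4-N1 is triple in the reactant and double in the product, and the product is drawn with no formal charges.

What does the product look like? It holds a five-membered ring in which sulfur and nitrogen are neighbours. C5 now carries the methoxy group, one hydrogen, S7 and C6, and it is drawn as a stereocentre with one defined configuration.

A solvent model enters by single points alone, on the geometries optimised in the gas phase; every barrier is taken from the separated molecules; barriers are told in electronic energy, at B3LYP-D3(BJ)/def2-SVP. This step's barrier is 4.1 kcal/mol in the gas phase and 5.5 kcal/mol in a conductor-like polarizable continuum model of acetonitrile; the shift with the change of medium is +1.4 kcal/mol. Looking at all 570 counted steps of this class, the barrier shifts by a median of +2.6 kcal/mol, in eight of ten steps by +1.7 kcal/mol to +4.4 kcal/mol; this step belongs to those counted and lies below that span. For a further step that belongs to this class, the class's rule gives that step's barrier in the conductor-like model of acetonitrile as the one in the gas phase plus 2.6 kcal/mol, plus or minus 1.8 kcal/mol, the span's greatest distance from the median; what the margin covers is the shift's spread among the counted steps, not a model's error; more than half of the median shift is margin here (1.8 kcal/mol of 2.6 kcal/mol): the direction carries to a further step, the size much less so. Taking this step as the case, 4.1 kcal/mol plus 2.6 kcal/mol is 6.7 kcal/mol, and the calculation in the conductor-like model of acetonitrile has 5.5 kcal/mol; the gap, 1.2 kcal/mol, lies inside the margin; had nothing been added, 1.4 kcal/mol would lie between the two; a step past the span's end nearer the median may still be inside the margin, which goes by the longer side.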